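The forecaster saw the structures, the bonds that change, the level and the medium. It saw no number of the calculation. I start where it started, with the drawing: `COC(=O)Cc1ccc[n:6]c1.C[C:8](=[O:5])[O:4][OH:7]>>COC(=O)Cc1ccc[n+:6]([O-:7])c1.C[C:8]([OH:5])=[O:4]`. As drawn, from left to right, this step is an oxidation of a pyridine at nitrogen to its N-oxide by a peracid. Partner A is `COC(=O)Cc1ccc[n:6]c1`, which bears N6, and partner B is `C[C:8](=[O:5])[O:4][OH:7]`, which bears H7, O4, O5, O7 and C8.

I read the drawing slowly. The ring has six atoms, one of them a nitrogen. That nitrogen is N6. A methylene on the ring carries the ester group. In partner B, C8 carries a methyl group, the doubly bonded O5 and the singly bonded O4. O4 is joined to O7, and O7 bears H7. Two bonds form and two break. N6-O7 forms. H7-O5 forms. O7-H7 breaks. O7-O4 breaks. O4-C8 rises to a double bond, and C8-O5 drops to a single bond. That is all the drawing tells me.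

Now I retell the forecast. The forecaster pictured N6 attacking O7 along the axis of the O7-O4 bond. It expected H7 to slide across to O5 in the same step. The forecaster judged N6 a reasonably good nucleophile, since the ester group pulled weakly through saturated carbon. The forecaster argued that the weak oxygen-oxygen bond and the shuttle of H7 made partner B a strong oxygen donor. The forecaster inferred the height of the barrier from these two points. The forecaster reasoned that an exothermic step should reach its transition state before the new bonds were well formed. It expected N6-O7 to be still long there. It expected the shift of H7 to trail the attack of N6, with H7 closer to O7 than to O5. The forecaster judged the geometry central, since it pictured the oxygen-oxygen bond as substantially broken.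

I go to the calculation now, and I go to the saddle point. It carries a single imaginary frequency of 393i cm-1. I take the new bond on the ring nitrogen. The optimised structure has an N6-O7 distance of 1.85 Å at the transition state. The forecast of 1.95 Å for N6-O7 came out 0.10 Å too long, which counts as a hit. Beyond it lies an N6-O7 distance of 1.29 Å at the product end of the path.

Now the new bond to the hydrogen. Back at the saddle point, I read an H7-O5 distance of 1.62 Å at the transition state. The forecast of 1.45 Å for H7-O5 came out 0.17 Å too short. Then comes an H7-O5 distance of 1.01 Å at the product end of the path.

What of the bond that H7 must leave? I have an O7-H7 distance of 1.01 Å at the reactant end of the path and an O7-H7 distance of 1.01 Å at the transition state. O7-H7 at the transition state, 1.01 Å, is shorter than H7-O5, 1.62 Å. The peroxide link is next. For it, the computed path has an O7-O4 distance of 1.43 Å at the reactant end of the path and an O7-O4 distance of 1.88 Å at the transition state.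

I want a second measure beside the distances. By bond order is meant the Wiberg bond order in the IAO basis, by charge the IAO charge, at B3LYP-D3(BJ)/def2-SVP. At the saddle point I count a bond order of 0.47 for N6-O7 at the transition state and a bond order of 0.16 for H7-O5. The two bonds on their way out carry a bond order of 0.70 for O7-H7 and a bond order of 0.46 for O7-O4. The two carbon-oxygen bonds on C8 stand at a bond order of 1.38 for O4-C8 and a bond order of 1.52 for C8-O5.

How far has each bond come? N6-O7 has made 35% of its change in bond order, and H7-O5 has made 22% of its change in bond order. O7-H7 has made -2% of its change in bond order, and O7-O4 has made 52% of its change in bond order. The four forming and breaking bonds have made 27% of their change in bond order on average. The blind forecast that the transition state would be central does not hold: this is an early transition state. As for the course of the change, along the path the bonds change in one stage.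

I look at the charge between the partners. Here partner A has given up 0.41 e of charge at the transition state, and partner B has taken up 0.41 e of charge at the transition state.

Now I need energies. The level is ωB97M-V/def2-TZVP//B3LYP-D3(BJ)/def2-SVP in the gas phase, the energies are given in electronic energy and a barrier is counted from the complex of the two partners, unless something else is named. I begin with the frontier orbitals of the partners. Partner A offers the HOMO of partner A at -6.9 eV at B3LYP-D3(BJ)/def2-SVP and the LUMO of partner A at -0.9 eV at B3LYP-D3(BJ)/def2-SVP. Partner B offers the HOMO of partner B at -7.8 eV at B3LYP-D3(BJ)/def2-SVP and the LUMO of partner B at -0.4 eV at B3LYP-D3(BJ)/def2-SVP. Which pairing of orbitals is the closer one? The gap from the HOMO of partner A to the LUMO of partner B at B3LYP-D3(BJ)/def2-SVP, 6.5 eV, is smaller than the gap from the HOMO of partner B to the LUMO of partner A at B3LYP-D3(BJ)/def2-SVP, 6.9 eV.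

What does it cost to bend the partners into their saddle-point shapes? The electronic distortion energy of partner B at B3LYP-D3(BJ)/def2-SVP in the gas phase, 31.7 kcal/mol, is larger than that of partner A, 3.6 kcal/mol. What do the two offer each other in return? The computed answer is an electronic interaction energy of -24.6 kcal/mol between the two distorted partners at the transition state at B3LYP-D3(BJ)/def2-SVP in the gas phase. I set the three terms side by side. The 3.6 kcal/mol of electronic energy to distort partner A, the 31.7 kcal/mol of electronic energy to distort partner B and the electronic interaction energy of -24.6 kcal/mol between them add up to the barrier of 10.7 kcal/mol in electronic energy above the separated molecules at B3LYP-D3(BJ)/def2-SVP in the gas phase.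

The two ends of the path come next. I find a reaction energy that comes to -24.9 kcal/mol between the minima at the two ends of the path, in electronic energy at ωB97M-V/def2-TZVP//B3LYP-D3(BJ)/def2-SVP in the gas phase. One height remains. The calculation arrives at a barrier that comes to 32.5 kcal/mol above the complex of the two partners, in electronic energy at ωB97M-V/def2-TZVP//B3LYP-D3(BJ)/def2-SVP in the gas phase. The blind forecast of 14.0 kcal/mol for the barrier in electronic energy above the complex of the two partners at ωB97M-V/def2-TZVP//B3LYP-D3(BJ)/def2-SVP in the gas phase came out 18.5 kcal/mol too low.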